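Take the reactant end of the path, where both molecules still have every bond as drawn on the left of this scheme: `CCC[C:5]#[N+:4][S-:8].C[C:7](C)=[N:2]C(F)(F)F>>CCC[C:5]1=[N:4][S:8][C:7](C)(C)[N:2]1C(F)(F)F`. As drawn, from left to right, this step is a 1,3-dipolar cycloaddition of a nitrile sulfide to an imine.

Read the left side atom by atom, as you would read the bottles on a shelf. One molecule has a propyl group on C5. C5 is triply bonded to N4, which carries a formal plus charge, and N4 holds S8, which carries a formal minus charge. The other molecule has C7 with two methyl groups on it, a double bond from C7 to N2, and a trifluoromethyl group on N2.

Now the right side. The product is a five-membered ring with no formal charges. Going round it, one meets C5, N4, S8, C7 and N2. The propyl group stays on C5, the two methyl groups stay on C7, and the trifluoromethyl group stays on N2. Two bonds form: C5-N2 joins the carbon of one molecule to the nitrogen of the other, and S8-C7 joins the sulfur to the carbon. N4 keeps its link to S8 on both sides of the arrow. C5-N4 is drawn triple on the left and double on the right. N2-C7 drops to a single bond. C7 ends up with four neighbours: the two methyl carbons, N2 and S8. S8 ends up with two, N4 and C7.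

Now for the numbers on this path. Here the level is B3LYP-D3(BJ)/def2-SVP in the gas phase, energies are told in electronic energy and a barrier is measured from the complex of the two partners, save where something else is named. By bond order is meant the Wiberg bond order in the IAO basis, by charge the IAO charge. The path has a single stage.

The atoms to watch are the two pairs that have to join, C5 with N2 and S8 with C7. 2% of the way along the stretch of the path in which the bonds change, the electronic energy at B3LYP-D3(BJ)/def2-SVP in the gas phase lies 5.5 kcal/mol above the complex of the two partners; C5-N2 measures 2.64 Å (bond order 0.03), S8-C7 measures 2.94 Å (0.08).

How high is the barrier? The calculation finds a barrier that comes to 12.5 kcal/mol in electronic energy above the complex of the two partners at B3LYP-D3(BJ)/def2-SVP in the gas phase. Right beside it stands a barrier that comes to 15.6 kcal/mol in electronic energy above the complex of the two partners at ωB97M-V/def2-TZVP//B3LYP-D3(BJ)/def2-SVP in the gas phase.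

Where does the transition state lie? 41% of the stretch of the path in which the bonds change lies before the transition state.

How far have the forming bonds come at the transition state? At the transition state the two forming bonds stand, on average, at 33% of their change in bond order; under 40% counts as early and over 60% as late, so it is early; the per cent of the stretch measures something else, the place on the way.

Look again at C5-N2 and S8-C7, at the top of the climb. 41% of the way along the stretch of the path in which the bonds change, the electronic energy at B3LYP-D3(BJ)/def2-SVP in the gas phase lies 12.5 kcal/mol above the complex of the two partners; C5-N2 measures 2.10 Å (bond order 0.31), S8-C7 measures 2.55 Å (0.34).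

The point at 41% of that stretch is not the path's end: its energy stands 36.3 kcal/mol above the minimum at the product end of the path. The calculation puts the whole step at a reaction energy of -23.8 kcal/mol in electronic energy between the minima at the two ends of the path at B3LYP-D3(BJ)/def2-SVP in the gas phase.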